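How far along its path does the saddle point of this step lie, and does the step go with the others of its class?

Let us begin with the drawing itself: `O=[C:8]([CH:2]=[N+:4]=[N-:6])[CH2:5]c1ncco1>>[N:6]#[N:4].O=[C:8]=[CH:2][CH2:5]c1ncco1`. On the left stands a single molecule, the diazo ketone `[N-:6]=[N+:4]=[CH:2][C:8](=O)[CH2:5]c1ncco1`. Take its reacting atoms one at a time. C2 carries one hydrogen and the diazo group: it is bonded to N4, and N4 is bonded to the end nitrogen N6, with the formal positive charge on N4 and the formal negative charge on N6. Next to C2 stands C8, the carbonyl carbon, which holds the oxygen and has C2 and C5 as its two carbon neighbours. C5 is a methylene carbon with two hydrogens, and its remaining bond goes to an oxazole ring, at the ring carbon that stands between the ring oxygen and the ring nitrogen. That ring has five atoms: one oxygen, one nitrogen and three carbons.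

On the right stand two molecules, dinitrogen, `N#N`, and the ketene `O=C=CCc1ncco1`.

The step drawn here, read from left to right, is a Wolff rearrangement.

Now compare the two sides, atom by atom. In the diazo ketone C5 is bonded to C8, and in the ketene it is bonded to C2. So C5-C8 breaks and C5-C2 forms: the methylene carbon, carrying its oxazole ring, moves from the carbonyl carbon over to the neighbouring carbon. C2-N4 breaks as well, and N4 and N6 leave as the dinitrogen molecule. That makes one bond that forms and two that break, all in the same step.

Two further bonds stay in place and change their order. C8-C2 rises to a double bond, and C8 keeps its oxygen, so it ends as the central carbon of the ketene. N4-N6 rises to a triple bond. C2 keeps its hydrogen and bears the methylene group where it bore the diazo nitrogen. None of the atoms of the oxazole ring stands among the bonds that change: the ring is carried along on C5 as drawn.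

Energies are electronic, at B3LYP-D3(BJ)/def2-SVP in the gas phase, counted from the minimum at the reactant end of the path; how far a bond has come means the share made of its change in Wiberg bond order between the path's two ends.

45.8 kcal/mol up to the saddle point, -22.1 kcal/mol from end to end of the path.

At the saddle point C5-C2 measures 2.23 Å (bond order 0.18), C5-C8 measures 1.64 Å (bond order 0.74) and C2-N4 measures 2.16 Å (bond order 0.23).

At the saddle point the three forming and breaking bonds have come 40% of their way on the mean; its class, 90 steps computed alike, has a median of 40%, with eight of ten from 39% to 41%: this step lies at that median.

These steps split at their median reaction energy, -23.2 kcal/mol: the more downhill half has its saddle points at a median of 40%, the other half at 40%: within a point of each other: in this class the two halves do not part; this step is of the less downhill half.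

Beside two other classes computed alike, from the most downhill on, each with its median reaction energy and the median of how far the bonds have come at its saddle points: an intramolecular Diels-Alder reaction, 166 steps: -36.3 kcal/mol, 35%; this step's class, 90 steps: -23.2 kcal/mol, 40%; a loss of carbon monoxide from a pyrrole-2,3-dione to an imidoylketene, 49 steps: +39.7 kcal/mol, 75%.

A next step of this step's class has one point to allow for around the class's median: eight of ten or more of its steps keep within that. On the same geometries the more reliable ωB97M-V/def2-TZVP gives this step a barrier of 35.4 kcal/mol. For steps of this kind ωB97M-V/def2-TZVP puts the reaction energy about 10 kcal/mol lower than B3LYP-D3(BJ)/def2-SVP does, which would make it about -32 kcal/mol for this step. At ωB97M-V/def2-TZVP the median reaction energy for this step's class would be about -33 kcal/mol in place of -23.2 kcal/mol. At ωB97M-V/def2-TZVP the median reaction energy for the loss of carbon monoxide from a pyrrole-2,3-dione to an imidoylketene would be about +31 kcal/mol in place of +39.7 kcal/mol.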